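What sits on the reacting atoms? In `[N-:1]=[N+:2]=[O:6].CC(C)(C)OC(=O)[CH:7]=[CH2:5]>>CC(C)(C)OC(=O)[C@@H:7]1[N:1]=[N:2][O:6][CH2:5]1`, the alkene carries a tert-butyl ester group on C7, attached through its carbonyl carbon, and one hydrogen. C5, at the other end of the double bond, is an unsubstituted methylene end. The partner has no substituent at all: it is a chain of three atoms, N1, N2 and O6, with a formal negative charge on N1 and a formal positive charge on N2.

The step drawn here, read from left to right, is a 1,3-dipolar cycloaddition of nitrous oxide to an alkene.

Which bonds change as drawn? Two bonds form, both between the two molecules: O6-C5 is one new bond and N1-C7 is the other. The double bond C5-C7 drops to a single bond, and O6-N2 drops to a single bond as well.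

What is new in the product? It is a neutral five-membered ring of C7, N1, N2, O6 and C5. The formal charges on N1 and N2 are gone, and C7 is now a ring carbon, drawn as a stereocentre, that bears the ester group.

Barriers from the separated molecules, in electronic energy, in the gas phase, on geometries optimised at B3LYP-D3(BJ)/def2-SVP. At B3LYP-D3(BJ)/def2-SVP this step's barrier is 22.7 kcal/mol, at B3LYP-D3(BJ)/def2-TZVP 25.7 kcal/mol: a move by +3.0 kcal/mol. In its class 284 steps are computed alike, median move +3.4 kcal/mol; eight of ten are found in the span from +3.0 kcal/mol to +4.0 kcal/mol: this step lies at the lower edge of that span. Take the barrier at B3LYP-D3(BJ)/def2-SVP of a next step computed alike and add the median of its class; the barrier at B3LYP-D3(BJ)/def2-TZVP should lie within 0.6 kcal/mol of that: no fewer than eight of ten counted steps lay within the allowance. Left as it stands, this step's 22.7 kcal/mol at B3LYP-D3(BJ)/def2-SVP lies 3.0 kcal/mol from its barrier at B3LYP-D3(BJ)/def2-TZVP; the sum comes to 26.1 kcal/mol with the median, 0.4 kcal/mol away: within the allowance. This step belongs to the 284 steps counted.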